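What can be read off the drawings? Two bicyclic molecules stand side by side, `N#C[C:9]1=[C:3](C#N)[C@:11]2(c3ccccc3)[CH:2]=[CH:8][C@H:7]1[CH2:4][CH2:6]2` and `CC(=O)OC[C@:11]12[CH:3]=[CH:9][C@H:7]([CH2:4][CH2:6]1)[C:8](C#N)=[C:2]2C#N`. In both, a bridge of two methylene carbons, C4 and C6, links C7 to C11. For that bridge to leave as ethylene, C11-C6 and C7-C4 must break, and the six-membered ring left behind becomes a benzene ring with two cyano groups. C7 carries a hydrogen in both molecules. One cyano-bearing carbon stands next to C11 in each: C3 in the phenyl member, C2 in the acetoxymethyl member. The one change sits directly on C11, an atom whose bond to C6 breaks: a phenyl group in one member, an acetoxymethyl group in the other.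

What could a group on that atom do to the barrier? The forecaster pictured a developing p-orbital on C11 while C11-C6 stretched. It reasoned that a phenyl group could overlap with that orbital and delocalize whatever charge or spin density built up there. It thought the acetoxymethyl group would offer only weak help at C11. It concluded that the phenyl member would have the lower barrier, and it guessed a figure for the gap.

Unless something else is named, an energy here is an electronic energy at ωB97M-V/def2-TZVP on geometries from B3LYP-D3(BJ)/def2-SVP in the gas phase, and a barrier is counted from the reactant at its lowest located minimum. The blind forecast that the phenyl member would have the lower barrier holds: the barrier in electronic energy above the reactant at its lowest located minimum at ωB97M-V/def2-TZVP//B3LYP-D3(BJ)/def2-SVP in the gas phase for the acetoxymethyl member, 37.0 kcal/mol, is higher than that for the phenyl member, 35.0 kcal/mol. As to the size of the gap, the blind forecast of 2.0 kcal/mol for the gap by which the phenyl member would lie below the other, both barriers taken in electronic energy above the reactant at its lowest located minimum at ωB97M-V/def2-TZVP//B3LYP-D3(BJ)/def2-SVP in the gas phase, came out exactly right, which counts as a hit. From one member to the other, the barrier in electronic energy above the reactant at its lowest located minimum at ωB97M-V/def2-TZVP//B3LYP-D3(BJ)/def2-SVP in the gas phase of the acetoxymethyl member lies 2.0 kcal/mol above that of the phenyl member.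

A barrier alone says nothing about the geometry, and the saddle points still have to be examined. The group stands on C11. The bond to ask about now is C11-C6. C11-C6 at the transition state of the phenyl member, 2.19 Å, is longer than that bond at the transition state of the acetoxymethyl member, 2.14 Å. Then, at the other end of the bridge, C7-C4 at the transition state of the acetoxymethyl member, 2.09 Å, is longer than that bond at the transition state of the phenyl member, 2.02 Å.

Each member can also be read on its own. Inside the phenyl member, C7-C4 at the transition state of the phenyl member, 2.02 Å, is shorter than C11-C6, 2.19 Å. Inside the acetoxymethyl member, C11-C6 at the transition state of the acetoxymethyl member, 2.14 Å, is longer than C7-C4, 2.09 Å.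

Lengths are one measure; how far has each bond come in its bond order? Bond orders are Wiberg bond orders in the IAO basis, at B3LYP-D3(BJ)/def2-SVP. On that measure, the two members are about the same in the share of its change in bond order that C11-C6 has made and the share of its change in bond order that C7-C4 has made, all at the transition state. C11-C6 and C7-C4 are about equally far along at the transition state of the acetoxymethyl member. Where on the path do the saddle points stand? The transition state is central in both members.

And where does the step end, once ethylene has left? The reaction energy in electronic energy between the separate, relaxed molecules of the two sides at ωB97M-V/def2-TZVP//B3LYP-D3(BJ)/def2-SVP in the gas phase for the phenyl member, 3.1 kcal/mol, is lower than that for the acetoxymethyl member, 5.9 kcal/mol.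

A sceptic also asks for the same pair at the geometry's own level. There, the barrier in electronic energy above the reactant at its lowest located minimum at B3LYP-D3(BJ)/def2-SVP in the gas phase for the phenyl member, 28.2 kcal/mol, is lower than that for the acetoxymethyl member, 30.4 kcal/mol.

Does the C7-C4 distance at the transition state go along with the barrier?

In this pair the lower barrier in electronic energy above the reactant at its lowest located minimum at ωB97M-V/def2-TZVP//B3LYP-D3(BJ)/def2-SVP in the gas phase goes with the shorter C7-C4 distance at the transition state.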